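Four bonds have to change in `C[O:9][CH:3](C)[CH:8](N)[CH2:6]C>>C[O:9][CH:8](N)[CH:3](C)[CH2:6]C`: C3-C6 forms, C8-O9 forms, C8-C6 breaks and C3-O9 breaks. The reactant carries on C3 a methyl group and the methoxy oxygen O9, and on C8 an amino group and an ethyl group, attached through its methylene carbon C6. In the product the oxygen O9 stands on C8 and the carbon C6 stands on C3. The atoms C3 and C8 stay joined from one side of the arrow to the other, the amino group stays on C8, and the methyl group stays on C3. O9 keeps its own methyl group, and C6 keeps its own as well. The two groups thus trade places across the pair C3 and C8. At the transition state the reacting atoms form a ring of four atoms, made up of C3, C6, C8 and O9. What the structures leave open is how high that transition state stands, where it lies on the way, and how the four bond changes are ordered.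

Energies are given in electronic energy at B3LYP-D3(BJ)/def2-SVP in the gas phase, unless something else is named, and a barrier is counted from the minimum at the reactant end of the path. Bond orders are Wiberg bond orders in the IAO basis. Each of C6 and O9 has one partner to give up and one to take on. On the path, C6 and O9 are the atoms to watch: at 23% of the stretch of the path in which the bonds change the electronic energy at B3LYP-D3(BJ)/def2-SVP in the gas phase is 74.8 kcal/mol above the minimum at the reactant end of the path, with C3-C6 at 2.29 Å (bond order 0.13), C8-O9 at 2.43 Å (0.03), C8-C6 at 2.08 Å (0.60), C3-O9 at 1.86 Å (0.60).

How high is the barrier that this ring of four atoms has to pass? The calculation gives an 89.0 kcal/mol barrier in electronic energy above the minimum at the reactant end of the path at B3LYP-D3(BJ)/def2-SVP in the gas phase. Beside it stands a 94.8 kcal/mol barrier in electronic energy above the minimum at the reactant end of the path at ωB97M-V/def2-TZVP//B3LYP-D3(BJ)/def2-SVP in the gas phase. Where does the transition state lie? The transition state comes at 40% of the stretch of the path in which the bonds change. How far have the bond changes come there? Judged by how far the bond changes have come at the transition state, 48% on average (under 40% early, over 60% late), the transition state is central; the per cent of the stretch says where it lies on the way, which is another measure. Which of the two forming bonds has come further at the transition state? C3-C6 is further along than C8-O9 at the transition state. And the two bonds that break? At the transition state, C3-O9 and C8-C6 are about equally far along.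

Do the four bonds change together, or does one of them trail the others? Along the path C8-O9 lags behind C3-C6, along the path C8-O9 lags behind C8-C6, and along the path C8-O9 lags behind C3-O9. The path runs in one stage. For the atom C6, C8-C6 reaches half of its change at 29% of the stretch of the path in which the bonds change, and C3-C6 reaches half of its change at 44% of that stretch. For the atom O9, C3-O9 reaches half of its change at 30% of that stretch, and C8-O9 reaches half of its change at 69% of that stretch.

Turning to the stretch beyond the transition state, C8-O9 is the bond to look at: at 74% of the stretch of the path in which the bonds change the electronic energy at B3LYP-D3(BJ)/def2-SVP in the gas phase is 43.4 kcal/mol above the minimum at the reactant end of the path, with C3-C6 at 1.63 Å (bond order 0.94), C8-O9 at 2.09 Å (0.51), C8-C6 at 2.41 Å (0.02), C3-O9 at 2.43 Å (0.01). The point at 74% of that stretch is not the path's end: its energy stands 47.9 kcal/mol above the minimum at the product end of the path. The step comes with a -4.5 kcal/mol reaction energy in electronic energy between the minima at the two ends of the path at B3LYP-D3(BJ)/def2-SVP in the gas phase.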